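The question: given `C=C[N:2]=[N+:7]=[N-:4]` and `CCC[C:1]#[C:3]C`, what barrier does each orientation of the ring closure have, and what do the two transition states show?

Start with the groups as drawn. The azide has three nitrogens in a row: N2 carries the vinyl group, N7 stands in the middle with the formal plus charge, and N4 is the terminal atom with the formal minus charge and no substituent. The alkyne has an unsymmetrical triple bond: C3 carries the methyl group and C1 carries the propyl group. Both alkyne carbons carry an unbranched alkyl group, and neither bears a heteroatom.

Each end of the azide must bond to one end of the triple bond, and there are two ways of pairing them. Path 1 is `C=C[N:2]=[N+:7]=[N-:4].CCC[C:1]#[C:3]C>>C=C[n:2]1[n:7][n:4][c:1](CCC)[c:3]1C`: N2-C3 forms and N4-C1 forms. Path 2 is `C=C[N:2]=[N+:7]=[N-:4].CCC[C:1]#[C:3]C>>C=C[n:2]1[n:7][n:4][c:3](C)[c:1]1CCC`: N2-C1 forms and N4-C3 forms. Each product holds a five-membered ring of three nitrogens and two carbons, with the vinyl group on one ring nitrogen. In `C=Cn1nnc(CCC)c1C` the methyl group stands on the ring carbon beside the vinyl-bearing nitrogen, and the propyl group stands on the other ring carbon. In `C=Cn1nnc(C)c1CCC` these two groups have traded places.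

The forecaster reasoned that methyl and propyl would donate to nearly the same extent. It reasoned that the orbital matching at the two ends of the azide would change little between the orientations. The forecaster thought that the size of the groups would decide the matter. The vinyl group on N2 was expected to project into the region of the substituent on the partner carbon. The forecaster argued that a propyl group beside N2 would cost slightly more in the compact transition state than a methyl group there. It reasoned that path 1 would send the propyl chain toward the unsubstituted N4 end. The forecaster expected that path 1 would have the lower barrier.

Unless something else is named, barriers are counted from the separated molecules and given in electronic energy, in the gas phase, at ωB97M-V/def2-TZVP//B3LYP-D3(BJ)/def2-SVP. On the barriers of the two orientations, the blind forecast that path 1 would have the lower barrier does not hold: the barrier in electronic energy above the separated molecules at ωB97M-V/def2-TZVP//B3LYP-D3(BJ)/def2-SVP in the gas phase on path 1, 21.2 kcal/mol, and that on path 2, 21.4 kcal/mol, are about the same.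

The next question is how the two new bonds look at each saddle point. For path 1, N2-C3 at the transition state of path 1, 2.27 Å, is longer than N4-C1, 2.12 Å. For path 2, N4-C3 at the transition state of path 2, 2.14 Å, is shorter than N2-C1, 2.26 Å.

With these geometries in view, the two barriers can be set side by side: the barrier in electronic energy above the separated molecules at ωB97M-V/def2-TZVP//B3LYP-D3(BJ)/def2-SVP in the gas phase of path 2 and that of path 1 lie 0.2 kcal/mol apart, which counts as about the same. Path 1 and path 2 lie too close to name a winner.

How far have the bonds come at these saddle points? The measure is the bond order, and by bond order is meant the Wiberg bond order in the IAO basis, at B3LYP-D3(BJ)/def2-SVP. The transition state is early in both paths. Within path 2, the two forming bonds can be compared directly: at the transition state of path 2, N4-C3 and N2-C1 are about equally far along. Across the two paths, the two paths are about the same in the mean share of their change in bond order that the two forming bonds have made and the synchronicity, all at the transition state.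

The two ring products are the remaining question, taken against the starting molecules. The reaction energy in electronic energy between the separate, relaxed molecules of the two sides at ωB97M-V/def2-TZVP//B3LYP-D3(BJ)/def2-SVP in the gas phase on path 1, -71.1 kcal/mol, and that on path 2, -70.9 kcal/mol, are about the same. One further comparison of the barriers remains. The barrier in electronic energy above the separated molecules at B3LYP-D3(BJ)/def2-SVP in the gas phase on path 1, 14.9 kcal/mol, and that on path 2, 15.3 kcal/mol, are about the same.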